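`CC[C:5]#[N+:8][CH2-:4].C[C:3](C)=[CH:6]OC(F)(F)F`

An ethyl group on C5, two methyl groups on C3, a trifluoromethoxy group on C6: those are what you see around the reacting atoms of this reaction, `CC[C:5]#[N+:8][CH2-:4].C[C:3](C)=[CH:6]OC(F)(F)F>>CC[C:5]1=[N:8][CH2:4][C@@H:6](OC(F)(F)F)[C:3]1(C)C`.

As drawn, from left to right, this step is a 1,3-dipolar cycloaddition of a nitrile ylide to an alkene.

What is the first molecule? In `CC[C:5]#[N+:8][CH2-:4]` a triple bond joins C5 to N8, and N8 is bonded to the methylene carbon C4. The formal charges are plus on N8 and minus on C4. And its partner? `C[C:3](C)=[CH:6]OC(F)(F)F` is an alkene, with C3 and C6 sharing the double bond and one hydrogen on C6.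

What stands on the other side? `CC[C:5]1=[N:8][CH2:4][C@@H:6](OC(F)(F)F)[C:3]1(C)C` is one neutral molecule, built on a five-membered ring of four carbons and one nitrogen. Which bonds are new? C5-C3 forms, and C4-C6 forms, so two new bonds close the ring. Which bonds are gone? None breaks as drawn: C3-C6 drops to a single bond, and a double bond joins C5 to N8. C4 is now a ring methylene between N8 and C6. C6 is a stereocentre, drawn with one configuration.

Both levels are run on one set of geometries, from B3LYP-D3(BJ)/def2-SVP; all energies are electronic energies in the gas phase; each reaction energy is taken between the separate, relaxed molecules of the two sides.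

This step's reaction energy is -70.1 kcal/mol at B3LYP-D3(BJ)/def2-SVP and -64.6 kcal/mol at B3LYP-D3(BJ)/def2-TZVP: a shift of +5.5 kcal/mol.

Within the class, over 262 counted steps, the same change of level shifts the reaction energy by +4.9 kcal/mol in the median, by +4.1 kcal/mol to +5.8 kcal/mol in eight of ten; this step, one of those counted, lies inside that span.

As to a further step of the class, add 4.9 kcal/mol to the value at B3LYP-D3(BJ)/def2-SVP, and the result estimates that step's reaction energy at B3LYP-D3(BJ)/def2-TZVP, give or take 0.9 kcal/mol (how far that span reaches from its median); the margin tells how well the one level can stand in for the other in this class, not how accurate either is.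

For this step the rule yields -70.1 kcal/mol plus 4.9 kcal/mol, that is -65.2 kcal/mol, where B3LYP-D3(BJ)/def2-TZVP gives -64.6 kcal/mol, 0.6 kcal/mol away, inside the margin. On the same geometries the more reliable ωB97M-V/def2-TZVP gives this step a reaction energy of -77.6 kcal/mol.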